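`C[B:1](C)[CH2:7]/[CH:3]=[CH:9]\c1ccc(C#N)cc1`

Two methyl groups sit on the boron atom B1, and a benzene ring bearing a cyano group sits on the alkene carbon C9, in the reaction `C[B:1](C)[CH2:7]/[CH:3]=[CH:9]\c1ccc(C#N)cc1>>C[B:1](C)[C@@H:9](c1ccc(C#N)cc1)[CH:3]=[CH2:7]`. The step drawn here, read from left to right, is a 1,3-borotropic shift of an allylboron compound. The reactant has three substituents on B1: the two methyl groups and the methylene carbon C7. Boron carries a formal charge of zero as drawn, on both sides of the arrow. C7 bears two hydrogens and is joined to C3, which bears one hydrogen and stands in a double bond to C9. C9 bears one hydrogen and the benzene ring. The cyano group stands on the ring carbon para to the one bonded to C9, and the ring and its cyano group are drawn unchanged in the product. The double bond C3-C9 is drawn cis: C7 and the ring stand on the same side of it. The reacting atoms are B1, C7, C3 and C9, a chain with B1 at one end and C9 at the other. The methyl groups on B1 take no part in the bond changes. One bond forms and one bond breaks. B1-C9 forms, joining the two ends of the chain. B1-C7 breaks, and boron parts from the methylene carbon. C7-C3 rises to a double bond, and C3-C9 drops to a single bond. Every hydrogen stays on its carbon, so reactant and product are isomers. The product is `[CH2:7]=[CH:3][C@@H:9]([B:1](C)C)c1ccc(C#N)cc1`: C9 now bears B1, C3, the ring and one hydrogen and is drawn as a stereocentre of one configuration, and C7 is the terminal methylene of a new vinyl group. Counted from the reactant at its lowest located minimum; in this class one molecule passes through the saddle point; all at B3LYP-D3(BJ)/def2-SVP, geometries and harmonic frequencies too, as an ideal gas at 298.15 K and 1 atm. The Gibbs free energy of activation is the electronic barrier plus the changes in zero-point energy and thermal enthalpy, plus the entropy term, which is minus the temperature times the change in entropy. In electronic energy 16.7 kcal/mol, in free energy 20.7 kcal/mol: this reaction's correction comes to +4.0 kcal/mol. The entropy term alone comes to +3.9 kcal/mol: a single molecule keeps its translation and nearly all its rotation on the way to the saddle point. 131 reactions of the class are counted: their median correction is +2.8 kcal/mol, and four of five run from +1.4 kcal/mol to +4.1 kcal/mol; here it lies inside that range. A margin of 1.4 kcal/mol around the electronic barrier plus 2.8 kcal/mol took in at least four in five of these reactions: keep it for a further reaction. Here: 16.7 kcal/mol plus 2.8 kcal/mol makes 19.5 kcal/mol, against 20.7 kcal/mol computed: 1.2 kcal/mol apart, inside the margin.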